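`CS(=O)(=O)[N:5]=[N+:2]=[N-:1].C/[CH:4]=[CH:7]\OC(F)(F)F`

When only the group on N5 of an azide changes, which quantity moves from member to member along with the barrier of its addition to one and the same alkene?

We draw the first member whole: `CS(=O)(=O)[N:5]=[N+:2]=[N-:1].C/[CH:4]=[CH:7]\OC(F)(F)F>>CS(=O)(=O)[N:5]1[N:2]=[N:1][C@@H:7](OC(F)(F)F)[C@H:4]1C`. The alkene is `C/[CH:4]=[CH:7]\OC(F)(F)F`, and it stays the same throughout. C4 carries a methyl group, and C7 carries an oxygen that bears a trifluoromethyl group. Two bonds form in the same step, N5-C4 and N1-C7. C4-C7 drops to a single bond, and N5-N2 drops to a single bond. At the transition state the reacting atoms N5, N2, N1, C7 and C4 form a ring of five atoms, and each member has this ring.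

Now the four azides, side by side: `CS(=O)(=O)[N:5]=[N+:2]=[N-:1]`, `C[N:5]=[N+:2]=[N-:1]`, `C=C[N:5]=[N+:2]=[N-:1]` and `C=CC[N:5]=[N+:2]=[N-:1]`. The varied group sits directly on N5, the atom that takes up C4, and its attached atom stands three bonds from N1. In the methylsulfonyl member, N5 is bonded to a sulfur that carries two oxygens and a methyl group. In the other three, N5 is bonded to carbon. In the vinyl member that carbon is part of a double bond. In the methyl member and the allyl member it has single bonds alone, and the allyl member has a double bond at the next carbon along. As drawn, then, we have three groupings: sulfur on N5, a doubly bonded carbon on N5, and a singly bonded carbon on N5.

How high is the climb for each of them? Before we write an energy on the board, we fix its terms: energies are given in electronic energy at ωB97M-V/def2-TZVP//B3LYP-D3(BJ)/def2-SVP in the gas phase and a barrier is counted from the separated molecules, unless something else is named. For the four azides, the calculation places the members in rising order of the barrier in electronic energy above the separated molecules at ωB97M-V/def2-TZVP//B3LYP-D3(BJ)/def2-SVP in the gas phase: the allyl member, 22.2 kcal/mol, and the methyl member, 22.4 kcal/mol, and the methylsulfonyl member, 22.6 kcal/mol, and the vinyl member, 23.0 kcal/mol, about the same. Those values span a range of 0.8 kcal/mol between the lowest and the highest value of the barrier in electronic energy above the separated molecules at ωB97M-V/def2-TZVP//B3LYP-D3(BJ)/def2-SVP in the gas phase in the series.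

Now we take one quantity at a time. Does the reaction energy move with the barrier? Here the members stand in rising order of the reaction energy in electronic energy between the separate, relaxed molecules of the two sides at ωB97M-V/def2-TZVP//B3LYP-D3(BJ)/def2-SVP in the gas phase: the allyl member, -31.9 kcal/mol, and the methyl member, -31.5 kcal/mol, and the vinyl member, -31.4 kcal/mol, about the same; the methylsulfonyl member, -28.7 kcal/mol.

Next we turn to the transition state itself, and we fix two more terms: by bond order is meant the Wiberg bond order in the IAO basis, by charge the IAO charge, at B3LYP-D3(BJ)/def2-SVP. On its place along the path, the transition state is early in all four members. Which of the two new bonds is the shorter at that point? In the computed structures, N1-C7 at the transition state of the methylsulfonyl member, 2.13 Å, is shorter than N5-C4, 2.17 Å, and N1-C7 at the transition state of the vinyl member, 2.12 Å, is shorter than N5-C4, 2.16 Å. For the remaining pair, N5-C4 at the transition state of the methyl member, 2.15 Å, and N1-C7, 2.14 Å, are about the same, and N5-C4 at the transition state of the allyl member, 2.14 Å, and N1-C7, 2.13 Å, are about the same.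

How far has each bond come in bond order? For the methyl member, N5-C4 stands at 34% of its change in bond order at the transition state of the methyl member, and N1-C7 stands at 36% of its change in bond order. The calculation adds that N1-C7 and N5-C4 are about equally far along at the transition state of the methyl member. Turning to the allyl member, N5-C4 stands at 34% of its change in bond order at the transition state of the allyl member, and N1-C7 stands at 36% of its change in bond order. For the vinyl member, N5-C4 stands at 33% of its change in bond order at the transition state of the vinyl member, and N1-C7 stands at 37% of its change in bond order. With the sulfur on N5, N5-C4 stands at 31% of its change in bond order at the transition state of the methylsulfonyl member, and N1-C7 stands at 37% of its change in bond order.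

That leaves the charges on the atoms that take up the new bonds. We start at the carbon with the methyl group, where the members run in rising order of the charge on C4 at the transition state: the methyl member, -0.11 e, and the allyl member, -0.10 e, and the vinyl member, -0.10 e, about the same; the methylsulfonyl member, -0.07 e. Across the ring at the terminal nitrogen, they run in rising order of the charge on N1 at the transition state: the allyl member, -0.18 e, and the methyl member, -0.18 e, about the same; the vinyl member, -0.15 e, and the methylsulfonyl member, -0.14 e, about the same. Last comes the atom that bears the varied group. Here the computed structures have N5 with a charge of -0.47 e at the transition state of the methylsulfonyl member and N5 with a charge of -0.20 e at the transition state of the methyl member. Beside these stand N5 with a charge of -0.18 e at the transition state of the vinyl member and N5 with a charge of -0.21 e at the transition state of the allyl member.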